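The step as drawn is `[H]/[N:6]=[CH:1]/O.C[N:2](C)[C:5](=O)O>>C[N:2](C)[NH:6][CH:1](O)[C:5](=O)O`. The class of this step gathers steps that start from two molecules, drawn from a public data set and recomputed alike, in each of which, as here, a carbon-carbon bond forms, a nitrogen-nitrogen bond forms, a carbon-nitrogen bond breaks and a carbon-nitrogen double bond becomes a single bond. Of a structure only the changing bonds, and which of them have an atom in common, decide on membership; 10 non-hydrogen atoms is the largest member's size.

The bonds to make and break are these: C5-C1 forms, N2-N6 forms, N2-C5 breaks, and C1-N6 drops to a single bond. C1 and N6 sit in formimidic acid, where C1 bears one hydrogen and a hydroxyl group and N6 bears one hydrogen. N2 and C5 sit in dimethylcarbamic acid: N2 bears two methyl groups, and C5 bears a carbonyl oxygen and a hydroxyl group. Both molecules are neutral as drawn, and each brings one carbon and one nitrogen to the step. At the saddle point C1, N6, N2 and C5 form a ring of four atoms. The product is a dimethylhydrazine unit joined to a hydroxy acid. Its new nitrogen-nitrogen bond links the dimethylamino nitrogen N2 to N6, which bears one hydrogen, and its new carbon-carbon bond places the carboxyl carbon C5 on C1, which now bears N6, C5, a hydroxyl group and one hydrogen.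

Both barriers are electronic energies in the gas phase, counted from the separated molecules, on geometries from B3LYP-D3(BJ)/def2-SVP. Between B3LYP-D3(BJ)/def2-SVP and ωB97M-V/def2-TZVP this step's barrier moves by +6.7 kcal/mol: from 81.9 kcal/mol to 88.6 kcal/mol. Among the 44 steps of its class computed alike the median move is +6.7 kcal/mol; between +4.8 kcal/mol and +9.7 kcal/mol lie eight of ten: this step lies inside that span. Take the barrier at B3LYP-D3(BJ)/def2-SVP of a next step computed alike and add the median of its class; the barrier at ωB97M-V/def2-TZVP should lie within 3.0 kcal/mol of that: it held in eight of ten or more of these steps. On this step itself the barrier at B3LYP-D3(BJ)/def2-SVP lies 6.7 kcal/mol from the one at ωB97M-V/def2-TZVP; the median added brings it to 88.6 kcal/mol, 0.0 kcal/mol away: within the allowance. This step is one of the 44 steps counted.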